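Which bonds change in this step, where on the path does the transition state lie, how high is the barrier, and how do the changing bonds behave from one end of the path to the other?

The step as drawn is `CCc1cccc[c:8]1[N+:3]#[C-:4]>>CCc1cccc[c:8]1[C:4]#[N:3]`. The step drawn here, read from left to right, is a rearrangement of an isocyanide to a nitrile.

The reactant is a six-membered carbon ring with two substituents on neighbouring ring atoms. One of these ring atoms carries an ethyl group. The ring atom next to it is C8, and C8 carries N3. N3 is joined to the terminal carbon C4 by a triple bond as drawn, with a formal positive charge on N3 and a formal negative charge on C4. The remaining ring positions carry only hydrogen. On the right-hand side, C8 carries C4, and C4 carries N3, which is now the terminal atom. The triple bond between these two atoms is drawn on both sides, and on the right neither atom bears a formal charge. The ethyl group stands on the same ring atom on both sides, next to C8.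

Setting the two sides against each other gives the bonds that change. C8-C4 forms. C8-N3 breaks. The two-atom group on C8 is attached through nitrogen on the left and through carbon on the right. All reacting atoms are therefore C8, N3 and C4, and the ring and the ethyl group are drawn alike on both sides.

The structures leave several things open. Where on the path does the transition state lie? How high is it? Do C8-C4 and C8-N3 change together or one after the other? How many stages does the path have?

Two conventions apply from here on. Energies are given in electronic energy at B3LYP-D3(BJ)/def2-SVP in the gas phase, unless something else is named, and a barrier is counted from the minimum at the reactant end of the path. The charges are IAO charges and the bond orders are of Wiberg's kind, in the IAO basis.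

The path can now be followed from the reactant end. The atoms to look at are C8, C4 and N3, and the quantities to look at are the length and the bond order of each changing bond. At 24% of the stretch of the path in which the bonds change the electronic energy at B3LYP-D3(BJ)/def2-SVP in the gas phase is 30.5 kcal/mol above the minimum at the reactant end of the path, with C8-C4 at 2.06 Å (bond order 0.18), C8-N3 at 1.49 Å (0.86).

The next place to look at is the top of the climb. Where does it stand? The transition state lies at 64% of the stretch of the path in which the bonds change, and judged by how far the bond changes have come, the transition state is late. What do C8-C4 and C8-N3 look like at that place? At 64% of the stretch of the path in which the bonds change the electronic energy at B3LYP-D3(BJ)/def2-SVP in the gas phase is 42.0 kcal/mol above the minimum at the reactant end of the path, with C8-C4 at 1.64 Å (bond order 0.70), C8-N3 at 1.81 Å (0.43).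

How high is the barrier? The climb comes out as a 42.0 kcal/mol barrier in electronic energy above the minimum at the reactant end of the path at B3LYP-D3(BJ)/def2-SVP in the gas phase. Beside it stands a 36.9 kcal/mol barrier in electronic energy above the minimum at the reactant end of the path at ωB97M-V/def2-TZVP//B3LYP-D3(BJ)/def2-SVP in the gas phase.

Do the two bonds change together or one after the other? C8-C4 reaches half of its change at 54% of the stretch of the path in which the bonds change, and C8-N3 reaches half of its change at 57% of that stretch. And how many stages are there? The path has a single stage.

The stretch in which the bonds change has one more place to look at, with the same two bonds in view. At 98% of the stretch of the path in which the bonds change the electronic energy at B3LYP-D3(BJ)/def2-SVP in the gas phase is 21.4 kcal/mol above the minimum at the reactant end of the path, with C8-C4 at 1.49 Å (bond order 0.99), C8-N3 at 2.22 Å (0.05). At 98% of that stretch the path is not yet at its end: the energy there lies 40.5 kcal/mol above the minimum at the product end of the path. The step has a -19.1 kcal/mol reaction energy in electronic energy between the minima at the two ends of the path at B3LYP-D3(BJ)/def2-SVP in the gas phase.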